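The 2-fluorophenyl member: `C[N@+:8](c1ccccc1F)([CH2:7][C:4]#[CH:1])[O-:5]>>C[N:8](c1ccccc1F)[O:5][CH:1]=[C:4]=[CH2:7]`
The phenyl member: `C[N@@+:8](c1ccccc1)([CH2:7][C:4]#[CH:1])[O-:5]>>C[N:8](c1ccccc1)[O:5][CH:1]=[C:4]=[CH2:7]`

As drawn, from left to right, either reaction is a [2,3] shift of propargylamine N-oxides to O-allenyl hydroxylamines.

Same in both: the core around N8. N8 carries a positive formal charge and four groups: the oxygen O5, which has the negative formal charge, a methyl group, an aryl ring and a propargyl chain. That chain runs from N8 to the methylene carbon C7, then to C4, which is triple-bonded to the terminal carbon C1. In both reactions the C1-O5 bond forms and the C7-N8 bond breaks, while O5 stays bonded to N8. As drawn, C1-C4 drops to a double bond and C4-C7 rises to a double bond. The one group that changes is the aryl ring on N8, an atom that loses a bond in the reaction. The 2-fluorophenyl member has a 2-fluorophenyl ring there and the phenyl member has a phenyl ring. The fluorine stands on the ring carbon ortho to the one bonded to N8, so it sits on no reacting atom. In each product N8 is neutral and holds the methyl group, the aryl ring and O5. O5 is bonded to C1, and C1, C4 and C7 make up the allene, with C7 as its methylene end.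

A barrier means, for both members, the height above the reactant at its lowest located minimum; each structure is the one optimised in the gas phase, with the solvent model added by a single-point calculation; electronic energy and the level B3LYP-D3(BJ)/def2-SVP apply to every barrier here; gaps of 1.0 kcal/mol or less are left uncalled. In the gas phase the calculation gives 11.7 kcal/mol for the 2-fluorophenyl member and 12.6 kcal/mol for the phenyl member: 0.9 kcal/mol apart, and so too close to call. In a conductor-like polarizable continuum model of acetonitrile the barrier is 15.8 kcal/mol for the 2-fluorophenyl member and 14.7 kcal/mol for the phenyl member; the gap is 1.1 kcal/mol, and the lower barrier is the phenyl member's. The 2-fluorophenyl member's barrier moves by +4.1 kcal/mol from the gas phase to the conductor-like model of acetonitrile, the phenyl member's by +2.1 kcal/mol; the phenyl member's barrier less the 2-fluorophenyl member's makes a gap of +0.9 kcal/mol before the change and of -1.1 kcal/mol after, a move of 2.0 kcal/mol. With 46 pairs of 36 reactions of this class counted, the median size of a barrier's move is 2.7 kcal/mol, that of a gap's move 0.4 kcal/mol; 0.7 kcal/mol or less is the move of eight gaps in ten; taken over the 18 pairs whose gap is called in the gas phase: the same order in the conductor-like model of acetonitrile in 14, the other order in none, too close to call in 4; this pair is among those counted. With a further pair of the class in view, the gap in the conductor-like model of acetonitrile is usually found within 0.7 kcal/mol of the gap in the gas phase; the barriers themselves move at least twice as far: 2.7 kcal/mol in the median against 0.4 kcal/mol; none of these numbers says how accurate the continuum model is. The gap of this pair moves by 2.0 kcal/mol, which lies beyond the 0.7 kcal/mol that covers eight cases of ten; too close to call in the gas phase, the pair's order is called in the conductor-like model of acetonitrile: the phenyl member has the lower barrier.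

How often such an estimate holds was counted on some computed cases of the class; for further cases it may hold less often.

With the geometries unchanged, a better level, ωB97M-V/def2-TZVP, gives gas-phase barriers of 21.8 kcal/mol for the 2-fluorophenyl member and 22.6 kcal/mol for the phenyl member.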